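For the reaction `[CH2:7]=[N+:6]=[N-:1].FC(F)(F)[N:4]=[CH2:3]>>FC(F)(F)[N:4]1[N:1]=[N:6][CH2:7][CH2:3]1`, which bonds have to be made and broken, and how high is the barrier of this step?

As drawn, from left to right, this step is a 1,3-dipolar cycloaddition of a diazo compound to an imine.

The bonds to be made are C7-C3, between the two carbon ends, and N1-N4, between the two nitrogen ends. No atom leaves either molecule. C7-N6 drops to a single bond, and C3-N4 drops to a single bond. N6-N1 is drawn as a double bond on both sides of the arrow.

The diazo compound `[CH2:7]=[N+:6]=[N-:1]` is a chain of three atoms. C7, a methylene end, is double-bonded to N6, which carries the formal positive charge, and N6 is double-bonded to the terminal N1, which carries the formal negative charge. The imine `[CH2:3]=[N:4]C(F)(F)F` brings two reacting atoms. C3, a second methylene end, is double-bonded to N4, and N4 bears the trifluoromethyl group through that group's carbon. The reacting carbons carry hydrogens alone beyond these bonds, two on C7 and two on C3.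

The product `FC(F)(F)[N:4]1[CH2:3][CH2:7][N:6]=[N:1]1` holds a new ring of five atoms, closed by the two new bonds. The formal charges on N6 and N1 are gone, C7 and C3 are methylene links of the ring, and N4 bears the trifluoromethyl group, C3 and N1.

The geometries come from B3LYP-D3(BJ)/def2-SVP; the barriers, electronic energies in the gas phase, count from the separated molecules.

The barrier of this step: 6.0 kcal/mol at B3LYP-D3(BJ)/def2-SVP; 7.9 kcal/mol at ωB97M-V/def2-TZVP; the move, +1.9 kcal/mol.

Among the 46 steps of its class computed alike the median move is +3.2 kcal/mol; between +1.9 kcal/mol and +4.0 kcal/mol lie eight of ten: this step lies at the lower edge of that span.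

For a next step of this class computed alike: add the class's median to the barrier at B3LYP-D3(BJ)/def2-SVP and allow for 1.3 kcal/mol: in eight of ten or more of these steps the sum lay that near the barrier at ωB97M-V/def2-TZVP.

This step's own sum, 9.2 kcal/mol, misses its barrier at ωB97M-V/def2-TZVP by 1.3 kcal/mol: within the allowance; without the median added the miss is 1.9 kcal/mol; this step is one of the 46 steps counted.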